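The question: what changes between the two sides of `C[C:8]1(C)[CH:7]=[CH:5][C:9](C2OCCO2)=[CH:2][S:4]1>>C[C:8](C)=[CH:7]/[CH:5]=[C:9](/C1OCCO1)[CH:2]=[S:4]`, and how does this step stand in its class? C8 carries two methyl groups, and C7 next to it carries one hydrogen. S4 has C8 and C2 as its neighbours; C2 carries one hydrogen, and C9 next to it bears a dioxolanyl group, joined through the ring carbon that lies between the two oxygens. C5, between C9 and C7, carries one hydrogen. As drawn, from left to right, this step is a six-electron ring opening of a 2H-thiopyran, in which the bond from sulfur to the saturated ring carbon breaks, to an open-chain thiocarbonyl compound with a cis middle double bond. The reactant is a six-membered ring of one sulfur and five carbon atoms, with two carbon-carbon double bonds drawn in it and a five-membered cyclic acetal as its branch. The product is an open chain of five carbon atoms, capped by sulfur at one end and by the two methyl groups at the other, with the same acetal as a branch. S4-C8 breaks. S4-C2 rises to a double bond, the thiocarbonyl group of the product. C8-C7 rises to a double bond, and C8 now bears the two methyl groups and that double bond. C7-C5 drops to a single bond, C5-C9 rises to a double bond, and C9-C2 drops to a single bond. Between atoms that are unbonded in the reactant, the product has no new bond. The energies are electronic, in the gas phase; by reaction energy is meant the difference between the reactant and the product, each at its lowest located minimum; the two levels differ in how the energy is computed, not in the structures: the geometries are those of B3LYP-D3(BJ)/def2-SVP. At M06-2X/def2-TZVP this step's reaction energy is 17.3 kcal/mol; at ωB97M-V/def2-TZVP it is 18.9 kcal/mol, a shift of +1.6 kcal/mol. For this class (290 counted steps), shifts run from +0.8 kcal/mol to +1.7 kcal/mol in eight cases of ten, with a median of +1.4 kcal/mol; this step, one of those counted, lies inside that span. As to a further step of the class, add 1.4 kcal/mol to the value at M06-2X/def2-TZVP, and the result estimates that step's reaction energy at ωB97M-V/def2-TZVP, usually to within 0.6 kcal/mol (how far that span reaches from its median); the margin tells how well the one level can stand in for the other in this class, not how accurate either is. This step by the rule: 17.3 kcal/mol plus 1.4 kcal/mol comes to 18.7 kcal/mol, where ωB97M-V/def2-TZVP gives 18.9 kcal/mol; the difference, 0.2 kcal/mol, is inside the margin.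

How often such an estimate holds was counted on some computed cases of the class; for further cases it may hold less often.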